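Here is the step I was given, `CCO[C:4]1=[CH:6][C:8](=O)[C@H:9]1C#N>>CCO/[C:4]([CH:6]=[C:8]=O)=[CH:9]/C#N`: what happens to the ring, and how high is the barrier?

Start with the groups on the labelled atoms, reading the left side. C4 carries the ethoxy group through its oxygen and is doubly bonded to C6, which carries one hydrogen. C8 is the carbonyl carbon, bonded to C6 and to C9. C9 carries one hydrogen and the cyano group, and it closes the ring back to C4. The ethoxy group and the cyano group therefore stand on neighbouring carbons. The reactant is a cyclobutenone, a ring of four carbons with one carbon-carbon double bond and one ketone carbonyl. C9 is the one stereocentre as drawn.

Now read the right side. There is no ring here. C8 is doubly bonded to its oxygen and doubly bonded to C6, and this unit is a ketene. C8 and C9 are the two ends of a carbon chain, joined through C6 and C4.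

What has to change to get from left to right? C8-C9 breaks, and it is the one bond in this step that does. No bond forms. Everything else is a change of order along the chain: C8-C6 rises to a double bond, C4-C9 rises to a double bond, and C6-C4 drops to a single bond.

Notice what stays put. The ethoxy group remains on C4 and the cyano group remains on C9, and the hydrogens on C6 and C9 remain where they are. C9 has four neighbours on the left and three on the right, so the stereocentre is gone. The double bond C4-C9 carries the ethoxy group at one end and the cyano group at the other. One molecule becomes one molecule with the same atoms, by opening of the ring.

What remains is the height of the saddle point between these two structures.

No structure was relaxed in a solvent: each number there rests on single points at the gas-phase geometries and is set against the gas phase; energies are electronic, at B3LYP-D3(BJ)/def2-SVP, the barrier counted from the minimum at the reactant end of the path; 0.5 kcal/mol or less counts as about the same.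

The calculation gives a barrier of 18.4 kcal/mol in the gas phase.

In the conductor-like model acetonitrile lowers the barrier by 0.2 kcal/mol and toluene leaves it unchanged to the tenth of a kcal/mol: both count as about the same as in the gas phase.

In SMD acetonitrile raises the barrier by 0.1 kcal/mol and toluene raises it by 0.5 kcal/mol: both count as about the same as in the gas phase.

Which of the two continuum models is used, the conductor-like one or SMD, moves the barrier by no more than 0.5 kcal/mol for either solvent.

By charge is meant the IAO charge.

The labelled atoms are C4, C6, C8 and C9 as drawn, and the bonds that change at them are C8-C9, which breaks, and C8-C6, C4-C9 and C6-C4, which change their order.

The labelled atoms bear 0.24 e more charge, whatever its sign, at the transition state than at the reactant end of the path.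

Of every 100 steps computed alike whose labelled atoms bear over 0.10 e more charge, signs aside, at the transition state, acetonitrile in the conductor-like model lowers the barrier in 64, leaves it about the same in 20 and raises it in 16: this step is one of the 20 with about the same barrier; in SMD acetonitrile leaves this step's barrier about the same.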